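The question: for the reaction `CC(=O)[N-:8]/[N+:5](C)=[N:6]/C.COC(=O)[CH:4]=[CH2:9]>>COC(=O)[C@H:4]1[N:6](C)[N:5](C)[N:8](C(C)=O)[CH2:9]1`, which bonds change, and how high is the barrier of this step?

Answer: start with the groups on the reacting atoms. The nitrogen reactant, `C/[N:6]=[N+:5](\C)[N-:8]C(C)=O`, is a chain of three nitrogens. N8, at one end, carries the acetyl group and is drawn with a formal negative charge. N5, in the middle, carries a methyl group and a formal positive charge. N6, at the other end, carries a second methyl group. N6 is joined to N5 by a double bond, and N5 is joined to N8 by a single bond. The other reactant, methyl acrylate, `[CH2:9]=[CH:4]C(=O)OC`, has two alkene carbons. C4 carries the methyl ester group and one hydrogen, and C9 is the terminal methylene carbon.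

Now compare the atoms on the right-hand side. The product, `COC(=O)[C@@H:4]1[CH2:9][N:8](C(C)=O)[N:5](C)[N:6]1C`, contains a saturated ring of five atoms, which run C4, N6, N5, N8 and C9 around the ring. Both ends of the nitrogen chain are therefore bonded to the former alkene. The methyl-bearing end, N6, is attached to the ester-bearing carbon, C4, and the acetyl-bearing end, N8, is attached to the methylene carbon, C9. Two bonds form, N6-C4 and N8-C9. The double bonds N6-N5 and C4-C9 are both single in the product. Each of the three nitrogens now has three single bonds, and the formal charges drawn on N8 and N5 are gone. The acetyl group stays on N8, the two methyl groups stay on N5 and N6, and the ester group stays on C4, which is a stereocentre in the product. The transition state of this step is exo, with the ester carbonyl group s-trans to the reacting C4-C9 double bond.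

Each number in a solvent rests on single points at the gas-phase geometries, in electronic energy at B3LYP-D3(BJ)/def2-SVP, and is set against the gas phase; the barrier is counted from the complex of the two partners; up to 0.5 kcal/mol counts as about the same. The exo saddle point, with the ester carbonyl group s-trans, has a barrier of 11.4 kcal/mol in the gas phase. In acetonitrile the conductor-like model raises the barrier by 0.3 kcal/mol and SMD raises it by 0.2 kcal/mol: both count as about the same as in the gas phase. In toluene the conductor-like model raises the barrier by 0.2 kcal/mol and SMD lowers it by 0.1 kcal/mol: both count as about the same as in the gas phase. In the conductor-like model the barrier comes out about the same in acetonitrile and in toluene: 0.1 kcal/mol apart. Charges are IAO charges. The labelled atoms are the three chain nitrogens N8, N5 and N6 and the two alkene carbons C4 and C9; at them N6-C4 and N8-C9 form, N6-N5 drops to a single bond and C4-C9 drops to a single bond. The labelled atoms bear 0.27 e less charge, whatever its sign, at the transition state than at the reactant end of the path. Of every 100 steps computed alike whose labelled atoms bear over 0.10 e less charge, signs aside, at the transition state, acetonitrile in the conductor-like model lowers the barrier in 31, leaves it about the same in 36 and raises it in 33: this step is one of the 36 with about the same barrier; in SMD acetonitrile leaves this step's barrier about the same.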